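`COC[C@H:9](C)[C:7](=O)[N:1]=[N+:8]=[N-:4]>>COC[C@H:9](C)[N:1]=[C:7]=O.[N:8]#[N:4]`

`C[Si](C)(C)O[C@H:9](C)[C:7](=O)[N:1]=[N+:8]=[N-:4]>>C[Si](C)(C)O[C@H:9](C)[N:1]=[C:7]=O.[N:8]#[N:4]`

The two reactions drawn here belong to one class: read from left to right, each is a Curtius rearrangement.

The two reactions share their reacting core. In the methoxymethyl member and in the trimethylsiloxy member alike, the starting molecule is an acyl azide: the carbonyl carbon C7 carries the azide chain N1, N8, N4, with N1 bonded to C7, and C7 is also bonded to C9, a stereocentre that bears a hydrogen and a methyl group. In both reactions, C9-N1 forms, C9-C7 breaks and N1-N8 breaks; C7-N1 rises to a double bond, and N8-N4 becomes a triple bond. The fourth substituent on C9 is the one group that is changed. In the methoxymethyl member it is the methoxymethyl group, attached to C9 through its methylene carbon; in the trimethylsiloxy member it is the trimethylsiloxy group, attached to C9 through its oxygen. In each case the group sits directly on an atom that both forms and breaks a bond. Each member yields an isocyanate, which carries the substituted carbon C9 on N1, and dinitrogen, made up of N8 and N4.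

Two barriers that lie 1.0 kcal/mol or less apart count as too close to call; both members' barriers are counted from the reactant at its lowest located minimum; the numbers compared are barriers at B3LYP-D3(BJ)/def2-SVP in the gas phase; one set of geometries, from B3LYP-D3(BJ)/def2-SVP, serves both kinds of energy, and the harmonic frequencies come from there too; for the free energies every molecule counts as an ideal gas at 1 atm and 298.15 K. In electronic energy, the methoxymethyl member has a barrier of 35.7 kcal/mol and the trimethylsiloxy member one of 32.9 kcal/mol; the gap is 2.8 kcal/mol, and the lower barrier is the trimethylsiloxy member's. The methoxymethyl member's barrier stands at 32.4 kcal/mol and the trimethylsiloxy member's at 29.7 kcal/mol in free energy; between the two lies a gap of 2.7 kcal/mol, the trimethylsiloxy member being the lower. With the change of the kind of energy the methoxymethyl member's barrier moves by -3.3 kcal/mol and the trimethylsiloxy member's by -3.2 kcal/mol; the trimethylsiloxy member's barrier less the methoxymethyl member's makes a gap of -2.8 kcal/mol before the change and of -2.7 kcal/mol after, a move of 0.1 kcal/mol. For the 297 pairs counted in this class, which 203 reactions make up, by size, the median move is 3.7 kcal/mol for a barrier and 0.4 kcal/mol for a gap, and eight gaps of ten move by 0.6 kcal/mol or less; 146 of the pairs have a gap that is called in electronic energy: in free energy the order is kept in 126 of these, turned round in none and too close to call in 20; the count takes in this pair too. If a further pair of this class is in question, what the gap is in electronic energy serves as the estimate in free energy, and eight of ten stay within 0.6 kcal/mol of that; the barriers themselves move at least twice as far: 3.7 kcal/mol in the median against 0.4 kcal/mol; none of these numbers says how accurate the harmonic treatment is. This pair's own move of the gap, 0.1 kcal/mol, lies within the 0.6 kcal/mol that covers eight cases of ten; the pair's order holds: the trimethylsiloxy member has the lower barrier in electronic energy and in free energy.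

How often such an estimate holds was counted on some computed cases of the class; for further cases it may hold less often.

B3LYP-D3(BJ)/def2-SVP puts the electronic barriers too high: on the same geometries ωB97M-V/def2-TZVP gives 27.9 kcal/mol for the methoxymethyl member and 26.7 kcal/mol for the trimethylsiloxy member.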